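`C/[N:1]=[N+:2](\C)[N-:3]C.N#CC[CH:9]=[CH2:4]>>C[N:1]1[N:2](C)[N:3](C)[C@H:9](CC#N)[CH2:4]1`

`C/[N:1]=[N+:2](\C)[N-:3]C.O=[N+]([O-])[CH:9]=[CH2:4]>>C[N:1]1[N:2](C)[N:3](C)[C@@H:9]([N+](=O)[O-])[CH2:4]1`

Read from left to right, both reactions drawn here are of one class: each is a 1,3-dipolar cycloaddition of an azimine to an alkene.

Same in both: the azimine, a chain of three nitrogens, N1, N2 and N3, with one methyl group on each. N1 and N2 are joined by a double bond; N2 carries the formal plus charge and N3 the formal minus charge. Also the same in both: the alkene's C4-C9 double bond, with C4 a bare methylene end. Two bonds form, N1-C4 and N3-C9, joining the two ends of the nitrogen chain to the two alkene carbons. Nothing is drawn as breaking apart: C4-C9 drops to a single bond, and N1-N2 drops to a single bond. The one change is the group on C9, and C9 is itself an atom that takes a new bond. In the cyanomethyl member that group is a methylene bonded to C9 and carrying a cyano group. In the nitro member the group's nitrogen is bonded straight to C9. Each product has a saturated five-membered ring of N1, N2, N3, C9 and C4, with the three methyl groups still on the nitrogens. The ring itself carries no formal charge. The cyanomethyl member's product has cyanomethyl on C9, the nitro member's has nitro there.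

Both members' barriers are counted from the separated molecules; which barrier is the lower is said only for gaps over 1.0 kcal/mol; the level and the medium stay the same throughout: B3LYP-D3(BJ)/def2-SVP, in the gas phase; each structure is optimised at B3LYP-D3(BJ)/def2-SVP, and the harmonic frequencies are computed on it at the same level; the free energies are for 298.15 K, each molecule taken as an ideal gas at 1 atm; the free energy, unlike the electronic energy, counts that two separate molecules give up free motion to reach one saddle point. Each member's transition state is the exo one; the endo paths are not compared here. For the cyanomethyl member the barrier in electronic energy is 16.6 kcal/mol, for the nitro member it is 5.2 kcal/mol; between the two lies a gap of 11.4 kcal/mol, the nitro member being the lower. The cyanomethyl member comes to a barrier of 30.8 kcal/mol in free energy, the nitro member to one of 19.9 kcal/mol: the two lie 10.9 kcal/mol apart, and the nitro member has the lower barrier. The barriers move by +14.2 kcal/mol for the cyanomethyl member and by +14.7 kcal/mol for the nitro member between electronic energy and free energy: the gap (the nitro member's barrier less the cyanomethyl member's) goes from -11.4 kcal/mol to -10.9 kcal/mol and so moves by 0.5 kcal/mol. Taking the counted pairs of the class together, 192 pairs of 165 reactions, a barrier's move has a median size of 15.6 kcal/mol, a gap's move one of 0.5 kcal/mol, and eight of ten gaps move by no more than 0.9 kcal/mol; where the gap is called in electronic energy, in 120 pairs, the order holds in free energy in 101, turns in none and is too close to call in 19; this pair is one of those counted. With a further pair of the class in view, the gap in free energy is usually found within 0.9 kcal/mol of the gap in electronic energy; a single barrier is another matter: its median move, 15.6 kcal/mol, is at least twice the gap's, 0.5 kcal/mol; the 0.9 kcal/mol comes from the spread of the gaps' moves and says nothing of the error of the harmonic treatment. Worked on this pair: a move of 0.5 kcal/mol, within the allowance of 0.9 kcal/mol; the order of the two holds, with the nitro member the lower in electronic energy as in free energy.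

How often such an estimate holds was counted on some computed cases of the class; for further cases it may hold less often.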